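Student: When the alkoxide opens this epoxide, where along the path is the top, and what do the two changing bonds look like on the way?

Tutor: Let us begin with what the drawings show. One partner is `CC(C)(C)[O-:1]`, an anion whose negative oxygen O1 sits on a carbon that carries three methyl groups. The other partner is `CC1(C)[CH2:6][O:8]1`, a three-membered ring made of one oxygen and two carbons. In that ring O8 is bonded to C6, which is a methylene carbon, and to the other ring carbon, which carries two methyl groups. The product is `CC(C)(C)[O:1][CH2:6]C(C)(C)[O-:8]`. Compare the two sides and you see what has to happen. O1-C6 forms, giving an ether link between the tert-butyl oxygen and the methylene carbon. C6-O8 breaks, the ring is gone, and the formal negative charge now stands on O8, which remains attached to the carbon with the two methyl groups. The whole change reads `CC(C)(C)[O-:1].CC1(C)[CH2:6][O:8]1>>CC(C)(C)[O:1][CH2:6]C(C)(C)[O-:8]`.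

That leaves several open questions. How does the path run, in how many stages? Where on it does the transition state lie? How high is it? And at which point has each bond come to the middle of its change?

Two conventions are needed for what comes. For the bonds, by bond order is meant the Wiberg bond order in the IAO basis, by charge the IAO charge. For the energies, energies are given in electronic energy at B3LYP-D3(BJ)/ma-def2-SVP (with p functions on hydrogen) in a conductor-like polarizable continuum model of methanol, unless something else is named, and a barrier is counted from the complex of the two partners; the geometries were optimised in that medium too.

Now we walk from the reactant end. Look at the distance from O1 to the methylene carbon, and at the ring bond from that carbon to O8: 1% into the stretch of the path in which the bonds change, the electronic energy at B3LYP-D3(BJ)/ma-def2-SVP (with p functions on hydrogen) in a conductor-like polarizable continuum model of methanol stands at 6.6 kcal/mol above the complex of the two partners; O1-C6 is 2.57 Å long (bond order 0.04), C6-O8 is 1.46 Å long (0.88).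

On the shape of the route, the path runs in one stage. Next comes the question of the top, and here the transition state comes at 41% of the stretch of the path in which the bonds change. At that place look again at the same two distances and their bond orders: 41% into the stretch of the path in which the bonds change, the electronic energy at B3LYP-D3(BJ)/ma-def2-SVP (with p functions on hydrogen) in a conductor-like polarizable continuum model of methanol stands at 14.4 kcal/mol above the complex of the two partners; O1-C6 is 2.17 Å long (bond order 0.27), C6-O8 is 1.79 Å long (0.58). As a description of its position, judged by how far the bond changes have come, the transition state is early.

How high is that top? The path's own level yields a barrier in electronic energy above the complex of the two partners at B3LYP-D3(BJ)/ma-def2-SVP (with p functions on hydrogen) in a conductor-like polarizable continuum model of methanol that comes to 14.4 kcal/mol. A second energy evaluation on the same geometries yields a barrier in electronic energy above the complex of the two partners at ωB97M-V/def2-TZVP//B3LYP-D3(BJ)/ma-def2-SVP (with p functions on hydrogen) in a conductor-like polarizable continuum model of methanol that comes to 15.7 kcal/mol.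

Then the question of the midpoints of the two bond changes. For the ring bond, C6-O8 reaches half of its change at 48% of the stretch of the path in which the bonds change. For the ether bond, O1-C6 reaches half of its change at 57% of that stretch.

Finally, go to the product end and look at the ether link and at the gap between the methylene carbon and the oxygen that now carries the charge: 97% into the stretch of the path in which the bonds change, the electronic energy at B3LYP-D3(BJ)/ma-def2-SVP (with p functions on hydrogen) in a conductor-like polarizable continuum model of methanol stands at 12.2 kcal/mol below the complex of the two partners; O1-C6 is 1.57 Å long (bond order 0.87), C6-O8 is 2.31 Å long (0.10).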